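Begin with what the forecaster could see: the drawn structures, the bonds that change, the level, the medium and the question asked. What could it not see? Any number from the calculation. You start from the same place, with this reaction: `C/[C:3](C1CC1)=[S+:7]\[O-:1].c1coc([C:4]#[CH:6])n1>>C[C@:3]1(C2CC2)[S:7][O:1][C:4](c2ncco2)=[CH:6]1`. As drawn, from left to right, this step is a 1,3-dipolar cycloaddition of a sulfine (a thiocarbonyl oxide) to an alkyne. Partner A is `C/[C:3](=[S+:7]\[O-:1])C1CC1`, which bears O1, C3 and S7, and partner B is `[CH:6]#[C:4]c1ncco1`, which bears C4 and C6.

Read the structures with me. In partner A, C3 carries a methyl group and a cyclopropyl group and is double-bonded to S7, and S7 is bonded to O1, with a formal positive charge on S7 and a formal negative charge on O1. In partner B, C4 and C6 are joined by a triple bond; C6 is the terminal carbon with its hydrogen, and C4 carries the oxazolyl ring. What has to happen? Two new bonds form, C3-C6 and O1-C4. C3-S7 drops to a single bond, the triple bond C6-C4 becomes a double bond, and a ring of five atoms closes through C3, S7, O1, C4 and C6.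

What would a chemist make of that with no computer at hand? The forecaster reasoned that the oxazolyl ring would pull electron density and polarise the triple bond. The forecaster mistakenly took that polarisation to make C4 the better target for the oxygen end of the dipole; such a pull in fact makes the far carbon, C6, the electrophilic one. The forecaster expected O1-C4 to run ahead of C3-C6. The two groups on C3 would hold back C3-C6, so the oxygen end should lead at the transition state. The forecaster guessed a length for each forming bond, with O1-C4 the shorter of the two.

And the height of the barrier? The forecaster judged that an alkyne should be a reluctant partner for this dipole, and that the supposed polarisation match should keep the climb within reach. From that balance the forecaster inferred one figure. What of the look of the transition state? The product ring should be stable and the step clearly exothermic. The forecaster concluded that the transition state would stand around the middle of the path.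

Now open the calculation. Barriers are counted from the separated molecules; unless something else is named they are given in electronic energy, in the gas phase, at ωB97M-V/def2-TZVP//B3LYP-D3(BJ)/def2-SVP. How high is the climb? The barrier in electronic energy above the separated molecules in the gas phase, always with the saddle point and the minima on both sides as optimised at B3LYP-D3(BJ)/def2-SVP, comes to 12.8 kcal/mol at B3LYP-D3(BJ)/def2-SVP, 19.9 kcal/mol at B3LYP-D3(BJ)/def2-TZVP, 16.5 kcal/mol at M06-2X/6-31G(d), 18.3 kcal/mol at ωB97X-D/def2-SVP and 22.9 kcal/mol at ωB97M-V/def2-TZVP. The blind forecast of 21.0 kcal/mol for the barrier in electronic energy above the separated molecules at ωB97M-V/def2-TZVP//B3LYP-D3(BJ)/def2-SVP in the gas phase was 1.9 kcal/mol too low, which counts as a hit.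

Split the saddle point into its parts and you see what each partner pays. The 16.8 kcal/mol of electronic energy to distort partner A, the 9.0 kcal/mol of electronic energy to distort partner B and the electronic interaction energy of -13.0 kcal/mol between them add up to the barrier of 12.8 kcal/mol in electronic energy above the separated molecules at B3LYP-D3(BJ)/def2-SVP in the gas phase. The electronic distortion energy of partner A at B3LYP-D3(BJ)/def2-SVP in the gas phase, 16.8 kcal/mol, is larger than that of partner B, 9.0 kcal/mol. Which frontier orbital pair stands closest? The gap from the HOMO of partner A to the LUMO of partner B at B3LYP-D3(BJ)/def2-SVP, 5.0 eV, and the gap from the HOMO of partner B to the LUMO of partner A at B3LYP-D3(BJ)/def2-SVP, 5.0 eV, are about the same. And the far end of the path? The whole step comes to a -51.5 kcal/mol reaction energy in electronic energy between the separate, relaxed molecules of the two sides at ωB97M-V/def2-TZVP//B3LYP-D3(BJ)/def2-SVP in the gas phase. Does a surrounding continuum touch the barrier? Going from the gas phase to the SMD (solvation model based on density) continuum model of acetonitrile at B3LYP-D3(BJ)/def2-SVP, in electronic energy, raises the barrier, counted from the separated molecules, by 1.1 kcal/mol.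

Now go to the geometry. The saddle point has a single imaginary frequency of 400i cm-1, and along the path the bonds change in one stage. Take the two forming bonds one at a time. The new carbon-carbon bond settles at a C3-C6 distance of 1.51 Å at the product end of the path, and the saddle point has a C3-C6 distance of 2.09 Å at the transition state. The forecast of 2.30 Å for C3-C6 was 0.21 Å too long. The new carbon-oxygen bond settles at an O1-C4 distance of 1.36 Å at the product end of the path, and at the saddle point you find an O1-C4 distance of 2.34 Å at the transition state. The forecast of 2.05 Å for O1-C4 was 0.29 Å too short.

Distances are one view of the saddle point; bonding is another. Charges are IAO charges and bond orders are Wiberg bond orders in the IAO basis, at B3LYP-D3(BJ)/def2-SVP. The two forming bonds stand at a bond order of 0.41 for C3-C6 at the transition state and a bond order of 0.21 for O1-C4. The remaining three bonds in play carry a bond order of 1.22 for C3-S7, a bond order of 2.42 for C6-C4 and a bond order of 1.17 for S7-O1. How far has each new bond come? C3-C6 has covered 41% of the way to its product bond order, and O1-C4 has covered 20% of the way to its product bond order. The blind forecast that O1-C4 would run ahead does not hold: C3-C6 leads. The pair gives a synchronicity of 0.66 at the transition state. And how does the motion over the saddle divide? C3-C6 makes up 71% of the stretching of the two forming bonds in the imaginary mode, and O1-C4 makes up 29% of the stretching of the two forming bonds in the imaginary mode. On average the two forming bonds stand at 30% of their change in bond order at the transition state. The blind forecast that the transition state would be central does not hold: this is an early transition state.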